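The forecaster's first thought on seeing `C=[CH:8][CH:5]=O` and `C=[C:4](C)[NH:9]N` was that four atoms would have to trade partners inside a tight ring. The drawn structures say what must change. C5-C8 breaks in the enal and N9-C4 breaks in the second reactant. C4-C8 forms to give `C=[CH:8][C:4](=C)C`, and N9-C5 forms to give `N[NH:9][CH:5]=O`. The reacting atoms make a ring of four atoms at the transition state.

How high did the forecaster expect the barrier to be? The forecaster reasoned that two strong bonds to unsaturated carbons would have to be cleaved in one array. It reasoned that orbital overlap in such an exchange would be poor and that nothing would stabilise the array cheaply. The forecaster thought that some features would soften the cost. The lone pair on N9 could attack C5, and the carbonyl oxygen could take up negative charge. The vinyl group on C8 was expected to bridge with its pi system, and C4 was expected to be helped by its methyl group and its neighbouring double bond. The forecaster concluded that the barrier would be very high even so.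

Where did the forecaster expect the transition state to lie? The forecaster judged that the products would gain amide-type stabilisation and a conjugated diene. It reasoned that the conjugation of both reactants would be given up in exchange. The driving force was therefore expected to be small, and the transition state was expected to be central.

What did the forecaster expect of the two breaking bonds? Both should be considerably stretched. The forecaster pictured the vinyl group in flight, so that C5-C8 would be the more stretched of the two. It reasoned that N9-C4 would stay less stretched because nitrogen could bridge both carbons through its lone pair.

The energies are electronic energies at B3LYP-D3/TZVP in the gas phase, each side as the set optimised it, each molecule on its own: the energies and the saddle point come from the RGD1 data set, which assigned the saddle point to this reaction with a trained classifier and reports no path followed from it at a DFT level. Ours are the bond orders (Wiberg, IAO basis) and the IAO charges, at B3LYP-D3(BJ)/def2-SVP on the set's geometries.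

What does the four-membered ring look like at the saddle point? The optimised structure has C5-C8 at 2.06 Å at the transition state. On this carbon-carbon distance, the forecast of 1.95 Å for C5-C8 came out 0.11 Å too short, which counts as a hit.

And the carbon-nitrogen bond that breaks? The same structure shows N9-C4 at 1.52 Å. The forecast of 1.75 Å for N9-C4 came out 0.23 Å too long.

The two forming bonds complete the ring, with C4-C8 at 1.80 Å and N9-C5 at 1.56 Å.

How much bonding does each pair of atoms hold there? Among the breaking bonds, the bond order of N9-C4 at the transition state, 0.86, is larger than that of C5-C8, 0.35. Among the forming bonds, the bond order of N9-C5 at the transition state, 0.77, is larger than that of C4-C8, 0.62.

How far has each bond come? For the breaking pair, C5-C8 has made 66% of its change in bond order at the transition state, and N9-C4 has made 24% of its change in bond order. For the forming pair, C4-C8 has made 56% of its change in bond order, and N9-C5 has made 63% of its change in bond order. Setting bond against bond, at the transition state, C5-C8 is further along than N9-C4, and at the transition state, N9-C4 is less advanced than N9-C5. The evenness of the four changes is expressed by a synchronicity of 0.82 at the transition state. Across the ring, the four forming and breaking bonds have made 52% of their change in bond order on average at the transition state. As to where the saddle point stands between the two sides, the blind forecast that the transition state would be central holds: this is a central transition state.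

What do the two sides differ by in energy? The calculation finds a reaction energy of -18.5 kcal/mol. At this level, with each molecule on its own, the driving force is larger than the forecaster expected. The way back has a reverse barrier above the separate products that comes to 92.2 kcal/mol.

How high is the forward climb? It comes out as a barrier above the separate reactants that comes to 73.6 kcal/mol. For this height, the blind forecast of 85.0 kcal/mol for the barrier came out 11.4 kcal/mol too high.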